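At the reactant end of the path, with every bond still as drawn, the molecule is `CN1C(=O)C(=O)C(Cl)=C1c1ccncc1`. The reaction as drawn is `C[N:8]1[C:4](=[O:2])[C:9](=O)[C:6](Cl)=[C:3]1c1ccncc1>>C/[N:8]=[C:3](\c1ccncc1)[C:6](Cl)=[C:9]=O.[C-:4]#[O+:2]`. As drawn, from left to right, this step is a loss of carbon monoxide from a pyrrole-2,3-dione to an imidoylketene.

The reactant is a five-membered ring of one nitrogen and four carbons. Going round the ring, N8 carries a methyl group and is bonded to C4 and C3. C4 is a carbonyl carbon, doubly bonded to O2, and it is joined to C9, a second carbonyl carbon whose oxygen bears no label. C9 is joined to C6, which carries a chlorine atom, and C6 is doubly bonded to C3. C3 is bonded back to N8 and carries a pyridine ring, attached through the carbon opposite the pyridine nitrogen. Every ring atom thus carries a substituent or a carbonyl oxygen, and none carries hydrogen. C4 has N8 and C9 as its two ring neighbours.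

The drawn change starts at those two contacts. N8-C4 breaks and C4-C9 breaks, and no new bond forms between atoms that were apart. C4 leaves the ring with O2 attached, so the ring opens. The products are `C/[N:8]=[C:3](/[C:6](Cl)=[C:9]=O)c1ccncc1` and `[C-:4]#[O+:2]`. The atoms N8, C3, C6 and C9 stay connected in that order as an open chain, and the bonds along it are redrawn. N8-C3 rises to a double bond, which makes an imine with the methyl group on N8 and the pyridine ring on C3. C6-C3 drops to a single bond. C9-C6 rises to a double bond, so C9 and its oxygen form the ketene end of the chain, and C6 keeps its chlorine atom. The departing fragment is carbon monoxide, drawn with a triple bond between C4 and O2, a formal negative charge on C4 and a formal positive charge on O2.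

Energies are electronic, at B3LYP-D3(BJ)/def2-SVP in the gas phase, counted from the minimum at the reactant end of the path; how far a bond has come means the share made of its change in Wiberg bond order between the path's two ends. The step has a barrier of 49.9 kcal/mol and a reaction energy of +42.1 kcal/mol. At the saddle point N8-C4 measures 2.17 Å (bond order 0.26) and C4-C9 measures 2.30 Å (bond order 0.21). There the two breaking bonds have come 77% of their way on the mean; in its class, 227 steps computed alike, the median is 74% and eight of ten lie between 71% and 77%: this step lies at the upper edge of that span, within a point of its end. Up to a reaction energy of +38.0 kcal/mol, their median, these steps make up the less uphill half, with saddle points at a median of 73%; the other half at 76%: in this class the bonds have come less far at the saddle points of the less uphill steps; this step is of the more uphill half. Three classes computed alike, in the order of their median reaction energies, each with that median and with the median of how far the bonds have come at its saddle points: a retro-Diels-Alder loss of carbon dioxide from the bicyclic adduct of a 2-pyrone and an alkyne, 372 steps: -53.4 kcal/mol, 39%; a 1,3-dipolar cycloaddition of a diazo compound to an alkene, 680 steps: -23.1 kcal/mol, 34%; this step's class, 227 steps: +38.0 kcal/mol, 74%. Within 3 points of the median of this step's class: there lie eight of ten or more of its steps, and so much a next step of the class has to allow for; less far the less uphill that next step is. This step's reaction energy is better taken from ωB97M-V/def2-TZVP, which on the same geometries gives +33.3 kcal/mol. At ωB97M-V/def2-TZVP the median reaction energy for this step's class would be about +29 kcal/mol in place of +38.0 kcal/mol. At ωB97M-V/def2-TZVP the median reaction energy for the 1,3-dipolar cycloaddition of a diazo compound to an alkene would be about -31 kcal/mol in place of -23.1 kcal/mol.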